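Study note on one step: `[CH:4]#[N+:1][S-:5].C[C:2]1=[CH:7]CCC1=O>>C[C@@:2]12C(=O)CC[C@@H:7]1[S:5][N:1]=[CH:4]2`. Start with what sits at the reacting atoms, as drawn. C4 carries a hydrogen and is tied to N1 by a triple bond, and S5 is the terminal atom on N1. C2 carries a methyl group and stands next to the ketone carbonyl, and C7 carries a hydrogen.

The step drawn here, read from left to right, is a 1,3-dipolar cycloaddition of a nitrile sulfide to an alkene.

The left side holds two molecules. The nitrile sulfide is a chain of three heavy atoms, with a formal plus charge on N1 and a formal minus charge on S5. The alkene partner is a five-membered ring ketone whose ring contains the C2-C7 double bond. The right side holds one neutral molecule made of two fused five-membered rings: the ketone ring of the left side and a new ring with sulfur and nitrogen bonded to each other. Two bonds form. C4-C2 joins the carbon end of the chain to the methyl-bearing ring carbon, and S5-C7 joins the sulfur end to the ring carbon with the hydrogen. C4-N1 drops to a double bond, and C2-C7 drops to a single bond. In the product, C2 is a quaternary carbon, and both C2 and C7 are drawn as defined stereocentres.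

The geometries, the harmonic frequencies and the energies all come from one level, B3LYP-D3(BJ)/def2-SVP in the gas phase; a reaction energy here is the product side's energy less the reactant side's, taken between the separate, relaxed molecules of the two sides; in this class two molecules become one. A correction of +4.6 kcal/mol leads from this step's reaction energy of -40.2 kcal/mol in electronic energy to -35.6 kcal/mol with zero-point energy. Every vibration keeps some energy even at absolute zero, its zero-point energy; one molecule made from two has more vibrations than the two had together. Whatever the class, over 22,029 computed steps in which two molecules become one, the largest with 28 non-hydrogen atoms, the middle one of the corrections is +4.5 kcal/mol; four in five stay between +3.4 kcal/mol and +5.6 kcal/mol; so a step of no known class is estimated by its electronic reaction energy plus 4.5 kcal/mol, with 1.1 kcal/mol as the margin. That count is mostly of cycloadditions, though, and a whole class of any kind can lie outside its margin. Counting this class alone, 792 steps give a median correction of +3.8 kcal/mol, four in five between +3.3 kcal/mol and +4.6 kcal/mol; the step told here stands at the upper end of that range. The finer rule puts the reaction energy with zero-point energy of a further step of the class at its electronic reaction energy plus 3.8 kcal/mol, margin 0.8 kcal/mol, that range's farthest reach from its median; both margins are on the correction between the two kinds of energy, neither on the level's own error. Worked on this step, the rule by the count of molecules gives -35.7 kcal/mol; computed: -35.6 kcal/mol; 0.1 kcal/mol apart, inside the count's margin of 1.1 kcal/mol. With the class's median instead, -40.2 kcal/mol plus 3.8 kcal/mol makes -36.4 kcal/mol, 0.8 kcal/mol away from the computed -35.6 kcal/mol, inside the class's margin of 0.8 kcal/mol; on this step the rule by the count of molecules is the closer of the two. This step's electronic reaction energy is better taken from ωB97M-V/def2-TZVP, which on the same geometries gives -47.4 kcal/mol.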